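Start with the groups around the reacting atoms in this reaction: `CC(=O)N(C)[C:7]1=[CH:8][C@@H:5](C)[S:2](=O)(=O)[CH2:3]1>>CC(=O)N(C)[C:7](/[CH:8]=[CH:5]\C)=[CH2:3].O=[S:2]=O`. What sits where? Take the left side, the reactant `CC(=O)N(C)[C:7]1=[CH:8][C@@H:5](C)[S:2](=O)(=O)[CH2:3]1`. It is a five-membered ring of one sulfur and four carbons, and the ring holds one carbon-carbon double bond. C7 is one end of that double bond, and it carries the amide nitrogen, which bears a methyl group and an acetyl group. C8, the other end, carries a hydrogen. Next to C8 stands C5, which bears a methyl group and a hydrogen, and the drawing fixes its configuration. On the other side of C7 stands C3, a methylene group with no substituent. Between C5 and C3 sits S2, which bears two oxygens, each by a double bond. You can see that S2 is tied to the carbon part of the molecule through C5 and C3 alone.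

As drawn, from left to right, this step is a cheletropic loss of sulfur dioxide from a 3-sulfolene to a diene.

What changes between the two sides? Two bonds break: C5-S2 and C3-S2. S2 leaves with its two oxygens as `O=S=O`. No new bond joins atoms that were apart in the reactant. What remains is a chain of four carbons, C3, C7, C8 and C5, and the bonds inside that chain change their order. C5-C8 rises to a double bond. C7-C3 rises to a double bond. C8-C7 drops to a single bond. Now read along the chain in `[CH2:3]=[C:7](/[CH:8]=[CH:5]\C)N(C)C(C)=O`: a methylene end at C3, the amide nitrogen still on C7, a hydrogen on C8, and the methyl group still on C5. Do the substituents move? They do not: each stays on the carbon that carried it in the reactant. The ring is gone, and the organic product is an open diene. Where, then, on the path from the ring to that diene does the saddle point stand?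

Energies are electronic, at B3LYP-D3(BJ)/def2-SVP in the gas phase, counted from the minimum at the reactant end of the path; how far a bond has come means the share made of its change in Wiberg bond order between the path's two ends. 23.5 kcal/mol up to the saddle point, +3.1 kcal/mol from end to end of the path. At the saddle point C5-S2 measures 2.49 Å (bond order 0.25) and C3-S2 measures 2.22 Å (bond order 0.40). 59%: so far, on the mean, the two breaking bonds have come at the saddle point; over 408 steps of the class, computed alike, the median is 54%, and the middle eight tenths run from 50% to 58%: this step lies at the upper edge of that span, within a point of its end. These steps split at their median reaction energy, +1.1 kcal/mol: the half with the lower reaction energies has its saddle points at a median of 54%, the other half at 55%: within a point of each other: in this class the two halves do not part; this step is of the half with the higher reaction energies. Its class beside two others computed alike, in the order of their median reaction energies; each gives that median and the median of how far the bonds have come at the saddle points: 233 steps of the kind a 1,3-dipolar cycloaddition of a diazo compound to an alkyne: -44.0 kcal/mol, 27%; 614 steps of the kind a hetero-Diels-Alder reaction of a diene with a heterodienophile: -15.4 kcal/mol, 43%; this step's own class, 408 steps: +1.1 kcal/mol, 54%. Within 4 points of the median of this step's class: there lie eight of ten or more of its steps, and so much a next step of the class has to allow for. On the same geometries the more reliable ωB97M-V/def2-TZVP gives this step a barrier of 38.4 kcal/mol and a reaction energy of +17.4 kcal/mol. At ωB97M-V/def2-TZVP the median reaction energy for this step's class would be about +14 kcal/mol in place of +1.1 kcal/mol.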